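Start with the groups on and next to the reacting atoms in the reaction as drawn: `COc1ccc([Se@@:5]([CH2:8][CH3:6])=[O:7])cc1>>[CH2:6]=[CH2:8].COc1ccc([Se:5][OH:7])cc1`. As drawn, from left to right, this step is a selenoxide syn elimination. What do you see at selenium on the left? Se5 is a stereocentre, and it carries oxygen O7 through a double bond, an ethyl group through C8, and an aryl ring with a methoxy group para to Se5. Now walk along that ethyl group. C8 is a methylene carbon, C6 is the methyl carbon at the end of the chain, and H6 is one of the three hydrogens on C6. Neither carbon carries any other substituent. And on the right? You find two molecules. One is ethene, built from C6 and C8. The other is a selenenic acid, in which Se5 is bonded to O7 and O7 carries the former H6. Which bond is new? H6-O7 forms. Which are gone? H6-C6 breaks, and C8-Se5 breaks as well. C6-C8 rises to a double bond. The selenium-oxygen bond is drawn double on the left and single on the right. Se5 has no stereocentre mark on the right.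

A single level serves throughout, B3LYP-D3(BJ)/def2-SVP in the gas phase, for geometries and harmonic frequencies too; the two reaction energies told here are taken between the separate, relaxed molecules of the two sides, as the product side's energy less the reactant side's; in this class one molecule becomes two; 298.15 K, every species an ideal gas at 1 atm. This step's reaction energy: 7.0 kcal/mol in electronic energy, -6.9 kcal/mol in free energy; the correction is -13.9 kcal/mol. One molecule ends as two, so vibration has turned into free motion: the entropy term alone comes to -12.0 kcal/mol; the remaining -1.9 kcal/mol of the correction comes from zero-point energy and thermal enthalpy. Class aside, over 8,144 computed steps in which one molecule becomes two, none larger than 24 non-hydrogen atoms, the middle one of the corrections is -15.1 kcal/mol; four in five stay between -17.1 kcal/mol and -13.3 kcal/mol; without a class to go by, the estimate is the electronic reaction energy less 15.1 kcal/mol, give or take 2.0 kcal/mol. That margin comes from the steps counted, most of which lose a small molecule, and does not hold for every class: many steps that split a molecule take off about 18 kcal/mol. For the 106 steps counted in this class alone the correction has a median of -15.1 kcal/mol and spans -16.4 kcal/mol to -14.1 kcal/mol in four cases of five; this step's own correction lies over that range. On a further step of the class the estimate of the reaction energy in free energy is its electronic reaction energy less 15.1 kcal/mol, give or take 1.3 kcal/mol (how far that range reaches from its median); both margins are on the correction between the two kinds of energy, neither on the level's own error. The coarser rule, worked on this step, gives -8.1 kcal/mol where the calculation has -6.9 kcal/mol: 1.2 kcal/mol apart, inside the coarser rule's margin of 2.0 kcal/mol. Worked with the class's median, 7.0 kcal/mol less 15.1 kcal/mol comes to -8.1 kcal/mol, 1.2 kcal/mol from the computed -6.9 kcal/mol, inside the class's margin of 1.3 kcal/mol; here the two rules come equally near; a step beyond the end of the class's range that lies nearer the median can still lie inside the class's margin, which is that range's longer side.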